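`C[O:3][C:7][CH2:1]C(F)F`

One bond has to be made and one has to be broken: H1-C7 forms and H1-C1 breaks. The reaction as drawn is `C[O:3][C:7][CH2:1]C(F)F>>C[O:3]/[CH:7]=[CH:1]\C(F)F`. The step drawn here, read from left to right, is a 1,2-shift of hydrogen in a singlet carbene. On the left side, C7 is the divalent carbon: it is bonded to O3 and to C1 and bears no hydrogen. O3 carries the methyl group, and C1 bears H1, a second hydrogen and the difluoromethyl group, whose carbon holds two fluorine atoms and one hydrogen. On the right side, C7 holds O3, C1 and the former H1, while C1 keeps its second hydrogen and the difluoromethyl group. C1-C7 rises to a double bond in the same step. Counting neighbours, C7 goes from two on the left side to three on the right side, and C1 goes from four on the left side to three on the right side. The methyl group stays on O3 on both sides, and both fluorine atoms stay on their carbon. H1 is the one atom that changes its partner, and it moves between two atoms that are already bonded to each other.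

Bond orders are Wiberg bond orders in the IAO basis. The drawings fix these changes of connection and leave three things open: the height of the saddle point, its place along the path, and the extent of change in H1-C7 and H1-C1 there. Along the path the bonds change in one stage. Energies are given in electronic energy at B3LYP-D3(BJ)/def2-SVP in the gas phase, unless something else is named, and a barrier is counted from the minimum at the reactant end of the path. The atom to follow is H1, with its bonds to C1 and C7. At 52% of the stretch of the path in which the bonds change the electronic energy at B3LYP-D3(BJ)/def2-SVP in the gas phase is 25.3 kcal/mol above the minimum at the reactant end of the path, with H1-C7 at 1.33 Å (bond order 0.43), H1-C1 at 1.33 Å (0.47). Where does the transition state lie? The transition state lies at 55% of the stretch of the path in which the bonds change. How high does it stand for H1 on its way from C1 to C7? The climb comes out as a 25.5 kcal/mol barrier in electronic energy above the minimum at the reactant end of the path at B3LYP-D3(BJ)/def2-SVP in the gas phase and as a 27.2 kcal/mol barrier in electronic energy above the minimum at the reactant end of the path at ωB97M-V/def2-TZVP//B3LYP-D3(BJ)/def2-SVP in the gas phase. How far have H1-C7 and H1-C1 changed at the transition state? The two forming and breaking bonds have made 52% of their change in bond order at the transition state, on average: by that measure (under 40% early, over 60% late) it is central; where it lies on the way, in per cent of the stretch, is another measure. H1 is the atom to look at once more, now with its distances to C7 and C1. At 75% of the stretch of the path in which the bonds change the electronic energy at B3LYP-D3(BJ)/def2-SVP in the gas phase is 18.1 kcal/mol above the minimum at the reactant end of the path, with H1-C7 at 1.20 Å (bond order 0.73), H1-C1 at 1.55 Å (0.18). The point at 75% of that stretch is not the path's end: its energy stands 59.9 kcal/mol above the minimum at the product end of the path. The step has a reaction energy of -41.8 kcal/mol in electronic energy between the minima at the two ends of the path at B3LYP-D3(BJ)/def2-SVP in the gas phase.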